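Look at the board with me. Here is the reaction of the 3-cyanophenyl member as drawn: `CO[C:5]([CH:6]=[CH2:2])=[CH2:8].N#Cc1cccc([CH:9]=[O:1])c1>>CO[C:5]1=[CH:6][CH2:2][O:1][C@@H:9](c2cccc(C#N)c2)[CH2:8]1`. The diene `[CH2:2]=[CH:6][C:5](=[CH2:8])OC` carries a methoxy group on C5, and the aldehyde `N#Cc1cccc([CH:9]=[O:1])c1` brings C9 and O1. Two bonds form, C8-C9 and C2-O1, and a ring of six atoms closes. C5-C6 rises to a double bond. C8-C5 drops to a single bond, C6-C2 drops to a single bond, and C9-O1 drops to a single bond.

What has been changed in the second member? Only the aldehyde, which is now `[O:1]=[CH:9]c1ccccc1Cl`. The group that varies stands on C9, an atom that gains a bond. In the 3-cyanophenyl member the cyano group sits at the meta position, two ring bonds away from the carbon that bears C9. In the 2-chlorophenyl member the chlorine sits on the ring position right next to that carbon.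

Which member would you back from the structures alone? From the structures one would expect the barrier to depend on how readily the carbonyl accepts electron density from the diene. The forecaster reasoned that a more electron-poor C9 would give the lower barrier. It expected the cyano group to pull density from the ring and hence from C9. The forecaster judged the chlorine to be a weaker withdrawer than cyano. It reasoned that the chlorine beside C9 should also push against the diene and raise the barrier of its member. The forecaster concluded that the 3-cyanophenyl member would have the lower barrier, and it guessed a definite size for the gap.

Here the level is ωB97M-V/def2-TZVP//B3LYP-D3(BJ)/def2-SVP in the gas phase, energies are told in electronic energy and a barrier is measured from the separated molecules, save where something else is named. The blind forecast that the 3-cyanophenyl member would have the lower barrier does not hold: the barrier in electronic energy above the separated molecules at ωB97M-V/def2-TZVP//B3LYP-D3(BJ)/def2-SVP in the gas phase for the 3-cyanophenyl member, 20.3 kcal/mol, is higher than that for the 2-chlorophenyl member, 19.2 kcal/mol. And the size of the gap? The blind forecast of 2.0 kcal/mol for the gap by which the 3-cyanophenyl member would lie below the other, both barriers taken in electronic energy above the separated molecules at ωB97M-V/def2-TZVP//B3LYP-D3(BJ)/def2-SVP in the gas phase, came out 3.1 kcal/mol too large. Stated from one member to the other, the barrier in electronic energy above the separated molecules at ωB97M-V/def2-TZVP//B3LYP-D3(BJ)/def2-SVP in the gas phase of the 3-cyanophenyl member lies 1.1 kcal/mol above that of the 2-chlorophenyl member.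

Now step inside each transition state. Bond orders are Wiberg bond orders in the IAO basis and charges are IAO charges, at B3LYP-D3(BJ)/def2-SVP. The changed group stands on C9, the next things to ask about are C8-C9 and then C2-O1, and you will want the charges on the atoms that react as well. The two members are about the same in the C8-C9 distance, the C2-O1 distance, the charge on C8, the charge on C2, the charge on C9 and the charge on O1, all at the transition state.

How evenly do the two new bonds form? At the transition state of the 3-cyanophenyl member, C2-O1 is less advanced than C8-C9, and C8-C9 is further along than C2-O1 at the transition state of the 2-chlorophenyl member. Where along the path does the saddle point stand? The transition state is central in both members.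

And where does the step end? The reaction energy in electronic energy between the separate, relaxed molecules of the two sides at ωB97M-V/def2-TZVP//B3LYP-D3(BJ)/def2-SVP in the gas phase for the 2-chlorophenyl member, -27.1 kcal/mol, and that for the 3-cyanophenyl member, -26.1 kcal/mol, are about the same.

One last look, at the level of the geometries: the barrier in electronic energy above the separated molecules at B3LYP-D3(BJ)/def2-SVP in the gas phase for the 2-chlorophenyl member, 14.1 kcal/mol, is lower than that for the 3-cyanophenyl member, 15.4 kcal/mol.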